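`COc1ccc([N+:9]([BH3-:8])=[CH2:1])cc1>>COc1ccc([N:9]([BH2:8])[CH3:1])cc1`

`Fc1ccccc1[N+:9]([BH3-:8])=[CH2:1]>>Fc1ccccc1[N:9]([BH2:8])[CH3:1]`

One class holds both reactions shown: taken from left to right as drawn, either one is a hydride shift from boron to carbon in the Lewis adduct of a borane and an imine.

The 4-methoxyphenyl member and the 2-fluorophenyl member share one reacting core. On the left-hand side of each stands a single molecule in which N9 carries a formal positive charge and three partners: an aryl ring, the methylene carbon C1 through a double bond, and the boron B8 through a single bond. B8 carries a formal negative charge and three hydrogens, H8 among them. On the right-hand side of each stands a single neutral molecule. Its new bond is H8-C1, and C1 is there a methyl carbon. B8-H8 breaks, and B8 is left with two hydrogens. C1-N9 drops to a single bond. The one group that is changed is the aryl ring on N9, and it sits directly on that atom on both sides. In the 4-methoxyphenyl member the ring carries a methoxy group on the carbon opposite the one bonded to N9. In the 2-fluorophenyl member it carries a fluorine atom on a carbon next to the one bonded to N9. Both ring substituents stand further off from the atoms whose bonds change.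

Only the kind of energy changes; level and medium stay B3LYP-D3(BJ)/def2-SVP and the gas phase; reactants and products keep the structures optimised at B3LYP-D3(BJ)/def2-SVP, where their harmonic frequencies are computed as well; which member has the lower, that is the more negative, reaction energy is said only for differences above 1.0 kcal/mol; both reaction energies are defined alike: the difference between the reactant and the product, each at its lowest located minimum, with the left-hand side subtracted; free energy is meant at 298.15 K, with each molecule as an ideal gas at 1 atm.

The reaction energies in electronic energy are -30.4 kcal/mol (the 4-methoxyphenyl member) and -32.7 kcal/mol (the 2-fluorophenyl member); the difference comes to 2.3 kcal/mol, and the lower value belongs to the 2-fluorophenyl member.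

In free energy the 4-methoxyphenyl member shows a reaction energy of -28.4 kcal/mol, the 2-fluorophenyl member one of -31.0 kcal/mol; the two differ by 2.6 kcal/mol, with the 2-fluorophenyl member the lower.

Subtracting the 4-methoxyphenyl member's reaction energy from the 2-fluorophenyl member's gives the energy of a formal exchange: the 2-fluorophenyl member's reaction forwards, the 4-methoxyphenyl member's backwards.

Between electronic energy and free energy the shifts in reaction energy are +2.0 kcal/mol for the 4-methoxyphenyl member, +1.7 kcal/mol for the 2-fluorophenyl member; the difference between the two changes by 0.3 kcal/mol, from -2.3 kcal/mol to -2.6 kcal/mol.

For this class the count runs over 115 pairs, which draw on 80 reactions: the median shift of a reaction energy is 2.0 kcal/mol in size, the median change of a difference 0.6 kcal/mol; eight in ten differences change by 1.2 kcal/mol or less; ranking is possible in electronic energy for 79 pairs: in free energy the ranking comes out the same in 63, opposite in none, too close to call in 16; this pair is part of that count.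

If the pair is a new one of this class, estimate the difference in free energy by the one in electronic energy; eight times out of ten the two lie within 1.2 kcal/mol; of the 79 ranked pairs the ranking survives in 63; the 0.6 kcal/mol of a difference compares with 2.0 kcal/mol for a reaction energy on its own: at least double; what is measured is the change of the kind of energy, not the error of the harmonic treatment.

Held against that rule, this pair's difference changes by 0.3 kcal/mol, within the rule's 1.2 kcal/mol; and the 2-fluorophenyl member keeps the lower reaction energy from electronic energy to free energy.

How often such an estimate holds was counted on some computed cases of the class; for further cases it may hold less often.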